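Start with what sits on the reacting atoms. In `C[C:1](C)=[N+:4]=[N-:2]` the carbon C1 carries two methyl groups and is joined through N4 to the end nitrogen N2. In `CC(C)[C:8]#[C:9]C` the triple bond links C8, which bears an isopropyl group, to C9, which bears a methyl group. The reaction as drawn is `C[C:1](C)=[N+:4]=[N-:2].CC(C)[C:8]#[C:9]C>>CC(C)[C:8]1=[C:9](C)[C:1](C)(C)[N:4]=[N:2]1`. As drawn, from left to right, this step is a 1,3-dipolar cycloaddition of a diazo compound to an alkyne. Two bonds form: C1-C9 and N2-C8. C1-N4 drops to a single bond, and C9-C8 is drawn triple on the left and double on the right. The ring of `C[C:9]1=[C:8](C(C)C)[N:2]=[N:4][C:1]1(C)C` holds five atoms: C8, C9, C1, N4 and N2.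

The forecaster reasoned that the two methyl groups on C1 would make the dipole a better nucleophile. The forecaster judged that an alkyne with only alkyl groups would be unactivated. The forecaster expected a real cost from the quaternary centre forming at C1 next to C9. It concluded that the barrier would sit somewhat above that of the unsubstituted parent reaction. The forecaster reasoned that trading two pi bonds for two sigma bonds would be strongly downhill. It expected the lost delocalisation of the dipole and the quaternary centre to take some of that back.

Now for the height of the climb. Energies are given in electronic energy at ωB97M-V/def2-TZVP//B3LYP-D3(BJ)/def2-SVP in the gas phase and a barrier is counted from the separated molecules, unless something else is named. The calculation arrives at a 15.2 kcal/mol barrier in electronic energy above the separated molecules at ωB97M-V/def2-TZVP//B3LYP-D3(BJ)/def2-SVP in the gas phase. The blind forecast of 21.0 kcal/mol for the barrier in electronic energy above the separated molecules at ωB97M-V/def2-TZVP//B3LYP-D3(BJ)/def2-SVP in the gas phase proved 5.8 kcal/mol too high.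

Next comes the choice of method. Level after level on the same structures (the saddle point and the minima on both sides, from B3LYP-D3(BJ)/def2-SVP), the barrier in electronic energy above the separated molecules in the gas phase reads 12.3 kcal/mol at B3LYP-D3(BJ)/def2-SVP, 19.8 kcal/mol at B3LYP/6-31G(d), 12.2 kcal/mol at PBE0-D3(BJ)/def2-SVP, 15.7 kcal/mol at ωB97X-D/6-311+G(d,p) and 15.2 kcal/mol at ωB97M-V/def2-TZVP. Taking the methods in turn, with B3LYP-D3(BJ)/def2-SVP as the reference, B3LYP/6-31G(d)//B3LYP-D3(BJ)/def2-SVP gives a barrier, counted from the separated molecules, that is 7.5 kcal/mol higher, in electronic energy in the gas phase. The second comparison runs the same way: with B3LYP-D3(BJ)/def2-SVP as the reference, ωB97X-D/6-311+G(d,p)//B3LYP-D3(BJ)/def2-SVP gives a barrier, counted from the separated molecules, that is 3.4 kcal/mol higher, in electronic energy in the gas phase. The third stands apart: with B3LYP-D3(BJ)/def2-SVP as the reference, PBE0-D3(BJ)/def2-SVP//B3LYP-D3(BJ)/def2-SVP moves the barrier, counted from the separated molecules, by no more than 0.1 kcal/mol, in electronic energy in the gas phase: the two values count as about the same.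

Continuum solvent comes last. At B3LYP-D3(BJ)/def2-SVP, in electronic energy, a conductor-like polarizable continuum model of acetonitrile in place of the gas phase raises the barrier, counted from the separated molecules, by 1.5 kcal/mol, and at B3LYP-D3(BJ)/def2-SVP, in electronic energy, the SMD (solvation model based on density) continuum model of acetonitrile in place of the gas phase raises the barrier, counted from the separated molecules, by 1.5 kcal/mol. A second solvent joins in: at B3LYP-D3(BJ)/def2-SVP, in electronic energy, a conductor-like polarizable continuum model of toluene in place of the gas phase moves the barrier, counted from the separated molecules, by 0.9 kcal/mol: the two values count as about the same, and at B3LYP-D3(BJ)/def2-SVP, in electronic energy, the SMD (solvation model based on density) continuum model of toluene in place of the gas phase raises the barrier, counted from the separated molecules, by 1.3 kcal/mol.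

The step ends in the closed ring. It shows a reaction energy of -48.9 kcal/mol in electronic energy between the minima at the two ends of the path at B3LYP-D3(BJ)/def2-SVP in the gas phase. It also shows a reaction energy of -54.6 kcal/mol in electronic energy between the minima at the two ends of the path at ωB97M-V/def2-TZVP//B3LYP-D3(BJ)/def2-SVP in the gas phase. The ring closure has a reaction energy of -60.2 kcal/mol in electronic energy between the separate, relaxed molecules of the two sides at ωB97M-V/def2-TZVP//B3LYP-D3(BJ)/def2-SVP in the gas phase. The blind forecast of -47.0 kcal/mol for the reaction energy in electronic energy between the separate, relaxed molecules of the two sides at ωB97M-V/def2-TZVP//B3LYP-D3(BJ)/def2-SVP in the gas phase proved 13.2 kcal/mol too high.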